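Look at the two structures with me, `[OH:8][C@@:7]12[CH2:4]O[C@@H]1C2` on the left and `[CH3:4]O[C@@H]1C[C:7]1=[O:8]` on the right, and start where the forecaster started. The forecaster pictured a single fragmentation in which the migrating hydrogen would be passed across a tight ring of four reacting atoms. What do the drawings themselves tell you? The hydroxyl group sits on C7, and C7 is bonded to the methylene carbon C4, which is part of the ring that contains the ether oxygen. In the product C4 has become a methyl group on that ether oxygen. C7-C4 breaks, O8-H8 breaks, C4-H8 forms, and O8-C7 rises to a double bond.

How costly should that be? The forecaster reasoned that a hydrogen shared between two atoms at a tight angle would have poor overlap, so that the shift should be intrinsically expensive. It reasoned that opening the fused four-membered ring would ease the cleavage of the carbon-carbon bond. The forecaster thought that the hydroxyl oxygen would give up its hydrogen readily as the carbonyl group develops. Against this, the forecaster argued that the three-membered ketone would offer little driving force, and that no neighbouring group would help the electrons to move. It therefore expected a barrier above that of an ordinary pericyclic step but below that of a bare hydrogen shift of this kind.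

And the geometry? The forecaster expected the hydrogen to be roughly midway in its transfer, and it expected the hydrogen to stay somewhat closer to the oxygen that it leaves. It reasoned so because the bond to oxygen was thought to be the shorter and stronger of the two. The carbon-carbon bond should be considerably stretched but still present. With partly made and partly broken bonds in balance, the forecaster concluded that the transition state would be central.

Now to what the calculation has, beginning with the hydrogen. In the product you find a C4-H8 distance of 1.10 Å at the product end of the path, and on the way there the optimised saddle point has a C4-H8 distance of 1.54 Å at the transition state. On this forming bond, the forecast of 1.45 Å for C4-H8 was 0.09 Å too short, which counts as a hit. What about the bond that the hydrogen leaves? It starts from an O8-H8 distance of 0.97 Å at the reactant end of the path, and the saddle point shows an O8-H8 distance of 1.34 Å at the transition state. The forecast of 1.20 Å for O8-H8 was 0.14 Å too short, which counts as a hit. The carbon-carbon bond goes from a C7-C4 distance of 1.53 Å at the reactant end of the path to a C7-C4 distance of 1.92 Å at the transition state.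

How high is the climb? You need the convention before any energy: barriers are counted from the minimum at the reactant end of the path; unless something else is named they are given in electronic energy, in the gas phase, at ωB97M-V/def2-TZVP//B3LYP-D3(BJ)/def2-SVP. The computed path then carries a barrier of 86.2 kcal/mol in electronic energy above the minimum at the reactant end of the path at ωB97M-V/def2-TZVP//B3LYP-D3(BJ)/def2-SVP in the gas phase. For the height, the blind forecast of 48.0 kcal/mol for the barrier in electronic energy above the minimum at the reactant end of the path at ωB97M-V/def2-TZVP//B3LYP-D3(BJ)/def2-SVP in the gas phase was 38.2 kcal/mol too low. Between its two ends the same path has a reaction energy of 0.9 kcal/mol in electronic energy between the minima at the two ends of the path at ωB97M-V/def2-TZVP//B3LYP-D3(BJ)/def2-SVP in the gas phase.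

How far has each bond come at the top? One note on the terms: bond orders are Wiberg bond orders in the IAO basis and charges are IAO charges, at B3LYP-D3(BJ)/def2-SVP. Taking the bonds in turn, O8-H8 stands at 71% of its change in bond order at the transition state, and C7-C4 stands at 54% of its change in bond order. For the new bond to carbon, C4-H8 stands at 22% of its change in bond order. On average the three forming and breaking bonds stand at 49% of their change in bond order. That brings you to where the saddle point lies on the path: the blind forecast that the transition state would be central holds: the saddle point is central.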